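The bonds to be made in `Clc1ccccc1[C:9]([CH:6]=[C:3]=[O:1])=[O:7].C[C:4]#[C:2]C>>C[c:4]1[o:7][c:9](-c2ccccc2Cl)[cH:6][c:3](=[O:1])[c:2]1C` are O7-C4 and C3-C2.

The step drawn here, read from left to right, is a [4+2] cycloaddition of an alpha-oxoketene with an alkyne to a 4H-pyran-4-one.

What does the alpha-oxoketene bring? In `[O:1]=[C:3]=[CH:6][C:9](=[O:7])c1ccccc1Cl` an open chain runs O7, C9, C6, C3, O1. C9 is a ketone carbon: it carries O7 by a double bond, and it also carries a phenyl ring with chlorine on the ring carbon next to the point of attachment. C6 carries one hydrogen and stands between C9 and C3. C3 is the ketene carbon, with a double bond to C6 and a double bond to O1.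

What does the alkyne bring? In `C[C:4]#[C:2]C` the triple bond joins C4 and C2, and each of these two carbons carries one methyl group.

Which atoms of the two molecules are joined? O7, the ketone oxygen, is bonded to C4, and C3, the ketene carbon, is bonded to C2. These are the two ends of the four-atom stretch O7, C9, C6, C3, and the two ends of the alkyne.

Which bonds between these atoms change as drawn? O7-C9 drops to a single bond, C9-C6 rises to a double bond, C6-C3 drops to a single bond, and the triple bond C4-C2 becomes a double bond.

What is new in the product? `C[c:4]1[o:7][c:9](-c2ccccc2Cl)[cH:6][c:3](=[O:1])[c:2]1C` holds a new six-membered ring of O7, C4, C2, C3, C6 and C9. The ring oxygen O7 now bears C9 and C4, C3 bears C2, C6 and O1, and the methyl groups stay on C4 and C2. The chlorophenyl ring stays on C9, and C6 keeps its hydrogen.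

Electronic energies in the gas phase, barriers from the separated molecules; both levels on geometries from B3LYP-D3(BJ)/def2-SVP.

This step's barrier reads 21.9 kcal/mol at M06-2X/def2-TZVP and 20.6 kcal/mol at ωB97M-V/def2-TZVP, a move by -1.3 kcal/mol.

The class's own record, 47 steps computed alike: a median move of -0.8 kcal/mol, eight of ten from -1.6 kcal/mol to -0.2 kcal/mol: this step lies inside that span.

The barrier at M06-2X/def2-TZVP with the class's median added came within 0.8 kcal/mol of the barrier at ωB97M-V/def2-TZVP in eight of ten or more of these steps: allow for as much on a next step of the class.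

Tried on this step: 21.1 kcal/mol expected, 20.6 kcal/mol found at ωB97M-V/def2-TZVP: off by 0.5 kcal/mol, inside the allowance.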